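Bonds to make and break in `[CH3:4][OH:9].C/[N:7]=[CH:3]/c1ccncc1>>[CH2:4]=[O:9].C[NH:7][CH2:3]c1ccncc1`: H4-C3 and H9-N7 form, H4-C4 and O9-H9 break. The step drawn here, read from left to right, is an uncatalysed transfer of two hydrogens from an alcohol to an imine. The alcohol is methanol: C4 carries three hydrogens, H4 among them, and is bonded to O9, which carries H9. The imine has a methyl group on N7 and a double bond from N7 to C3. C3 carries one hydrogen and a pyridine ring, a ring of six atoms, joined through the ring carbon opposite the ring nitrogen. Note to self: the two hydrogens leave neighbouring atoms of methanol and land on neighbouring atoms of the imine, H4 going carbon to carbon and H9 going oxygen to nitrogen. C4-O9 rises to a double bond, and C3-N7 drops to a single bond. What comes out is formaldehyde and a secondary amine: C3 now bears two hydrogens and the ring, and N7 bears the former H9, the methyl group and C3. Geometries from B3LYP-D3(BJ)/def2-SVP; on them electronic energies in the gas phase, barriers from the separated molecules. This step's barrier reads 31.7 kcal/mol at M06-2X/def2-TZVP and 31.5 kcal/mol at ωB97M-V/def2-TZVP, a move by -0.2 kcal/mol. Its class, 92 steps computed alike, has a median of -0.2 kcal/mol for that change, with eight of ten from -0.6 kcal/mol to +0.2 kcal/mol: this step lies inside that span. A small median move, -0.2 kcal/mol: the allowance is what to mind; for a next step of this class computed alike, add the class's median to its barrier at M06-2X/def2-TZVP and allow 0.4 kcal/mol either way for the barrier at ωB97M-V/def2-TZVP: it held in eight of ten or more of these steps. This step itself: 31.7 kcal/mol at M06-2X/def2-TZVP against 31.5 kcal/mol at ωB97M-V/def2-TZVP, 0.2 kcal/mol apart; with the median added 31.5 kcal/mol, 0.0 kcal/mol apart: within the allowance. The 92 steps counted include this step.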